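`[CH:9]#[N+:4][CH2-:2].C[C:3](C)=[CH:6]C1CCC1`

Two methyl groups sit on C3 of the alkene, and next to them C6 carries one hydrogen and a cyclobutyl ring, while in the other partner N4 stands between C9, with its one hydrogen, and C2, a methylene end: `[CH:9]#[N+:4][CH2-:2].C[C:3](C)=[CH:6]C1CCC1>>C[C:3]1(C)[CH:9]=[N:4][CH2:2][C@@H:6]1C1CCC1`. As drawn, from left to right, this step is a 1,3-dipolar cycloaddition of a nitrile ylide to an alkene.

C9-C3 forms and C2-C6 forms, and C3-C6 drops to a single bond. The product carries a five-membered ring that holds the nitrogen, with both methyl groups still on one ring carbon and the cyclobutyl ring on the neighbouring one. The triple bond of the starting partner is a double bond in the product.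

The saddle point and the minima on both sides were optimised at B3LYP-D3(BJ)/def2-SVP, and every other level here is a single point on those geometries. What does the dispersion term contribute to the barrier? Which way does each change of basis set or functional move the number, and how far? What barrier stands at each level, and what reaction energy?

The setting, unless another is named: electronic energy, B3LYP-D3(BJ)/def2-SVP, the gas phase, with a barrier measured from the separated molecules.

The dispersion term comes first, as a shift of its own. At B3LYP-D3(BJ)/def2-SVP, in electronic energy, the D3(BJ) dispersion term lowers the barrier, counted from the separated molecules, by 8.5 kcal/mol.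

Two single points then keep the functional of the optimisation and change the basis set. For the first of them, in electronic energy in the gas phase, the change from B3LYP-D3(BJ)/def2-SVP to B3LYP-D3(BJ)/6-31G(d)//B3LYP-D3(BJ)/def2-SVP lowers the barrier, counted from the separated molecules, by 1.3 kcal/mol. For the second, in electronic energy in the gas phase, the change from B3LYP-D3(BJ)/def2-SVP to B3LYP-D3(BJ)/def2-TZVP//B3LYP-D3(BJ)/def2-SVP raises the barrier, counted from the separated molecules, by 2.0 kcal/mol.

Two further single points change the functional as well, with the same two basis sets in the same order. For the first of these, in electronic energy in the gas phase, the change from B3LYP-D3(BJ)/def2-SVP to M06-2X/6-31G(d)//B3LYP-D3(BJ)/def2-SVP moves the barrier, counted from the separated molecules, by 0.2 kcal/mol: the two values count as about the same. For the second, in electronic energy in the gas phase, the change from B3LYP-D3(BJ)/def2-SVP to M06-2X/def2-TZVP//B3LYP-D3(BJ)/def2-SVP raises the barrier, counted from the separated molecules, by 3.2 kcal/mol.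

With the shifts told, the barriers themselves can stand side by side, in the same order of levels. In the calculation, with the saddle point and the minima on both sides kept as optimised at B3LYP-D3(BJ)/def2-SVP, the barrier in electronic energy above the separated molecules in the gas phase comes to 7.7 kcal/mol at B3LYP-D3(BJ)/def2-SVP, 16.2 kcal/mol at B3LYP/def2-SVP, 6.4 kcal/mol at B3LYP-D3(BJ)/6-31G(d), 9.7 kcal/mol at B3LYP-D3(BJ)/def2-TZVP, 7.9 kcal/mol at M06-2X/6-31G(d) and 10.9 kcal/mol at M06-2X/def2-TZVP.

Now the reaction energies, again level by level. Closing the ring comes with a -67.8 kcal/mol reaction energy in electronic energy between the separate, relaxed molecules of the two sides at B3LYP-D3(BJ)/def2-SVP in the gas phase. The single point that leaves out the dispersion term gives a -59.0 kcal/mol reaction energy in electronic energy between the separate, relaxed molecules of the two sides at B3LYP/def2-SVP//B3LYP-D3(BJ)/def2-SVP in the gas phase. The two changes of basis set give a -71.0 kcal/mol reaction energy in electronic energy between the separate, relaxed molecules of the two sides at B3LYP-D3(BJ)/6-31G(d)//B3LYP-D3(BJ)/def2-SVP in the gas phase and a -62.9 kcal/mol reaction energy in electronic energy between the separate, relaxed molecules of the two sides at B3LYP-D3(BJ)/def2-TZVP//B3LYP-D3(BJ)/def2-SVP in the gas phase. The change of functional, finally, gives a -78.6 kcal/mol reaction energy in electronic energy between the separate, relaxed molecules of the two sides at M06-2X/6-31G(d)//B3LYP-D3(BJ)/def2-SVP in the gas phase and a -71.3 kcal/mol reaction energy in electronic energy between the separate, relaxed molecules of the two sides at M06-2X/def2-TZVP//B3LYP-D3(BJ)/def2-SVP in the gas phase.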